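The drawing is the one thing here that needs no trust. In the sulfine `CC(C)/[CH:7]=[S+:2]/[O-:9]`, C7 carries a hydrogen and an isopropyl group and is double-bonded to S2, and S2, formally positive, carries O9, formally negative. In the alkyne `CC(=O)OCC[C:4]#[CH:6]`, C6 is a bare terminal carbon with one hydrogen, while C4 bears a chain of two methylene groups that ends in the oxygen of an acetate ester. So the dipole has two unlike ends, C7 and O9, and the alkyne has two unlike ends, C4 and C6.

What has to be settled is which end meets which. Two pairings are possible, and the path names say where C4, the substituted alkyne carbon, ends up. On the substituted carbon at carbon path, `CC(C)/[CH:7]=[S+:2]/[O-:9].CC(=O)OCC[C:4]#[CH:6]>>CC(=O)OCC[C:4]1=[CH:6][O:9][S:2][C@@H:7]1C(C)C`, the new bonds are C7-C4 and O9-C6. On the substituted carbon at oxygen path, `CC(C)/[CH:7]=[S+:2]/[O-:9].CC(=O)OCC[C:4]#[CH:6]>>CC(=O)OCC[C:4]1=[CH:6][C@H:7](C(C)C)[S:2][O:9]1`, the new bonds are C7-C6 and O9-C4. In both, C7-S2 drops to a single bond, C4-C6 drops from a triple to a double bond, and each product holds a five-membered ring.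

Can the structures alone separate the two pairings? The forecaster reasoned that pairing C7 with C4 would bring the isopropyl group and the ester chain into the same quadrant. It reasoned that pairing C7 with C6 would leave the isopropyl end of the dipole facing a hydrogen. It thought that the small oxygen end would tolerate C4 without penalty. The forecaster argued that C7 should be the electron-poor end of the dipole and O9 its negative end. It reasoned that the alkyl group on C4 would make C6 the nucleophilic end of the alkyne and leave C4 better able to bear positive character. The forecaster expected that the substituted carbon at oxygen path would have the lower barrier. The forecaster reasoned that the gap should depend on the size of the two groups meeting on the other path, and it judged them moderately sized.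

Energies are given in electronic energy at ωB97M-V/def2-TZVP//B3LYP-D3(BJ)/def2-SVP in the gas phase, unless something else is named, and a barrier is counted from the separated molecules. On the order of the two barriers: the blind forecast that the substituted carbon at oxygen path would have the lower barrier holds: the barrier in electronic energy above the separated molecules at ωB97M-V/def2-TZVP//B3LYP-D3(BJ)/def2-SVP in the gas phase on the substituted carbon at carbon path, 23.0 kcal/mol, is higher than that on the substituted carbon at oxygen path, 19.9 kcal/mol. The blind forecast of 2.5 kcal/mol for the gap by which the substituted carbon at oxygen path would lie below the other, both barriers taken in electronic energy above the separated molecules at ωB97M-V/def2-TZVP//B3LYP-D3(BJ)/def2-SVP in the gas phase, came out 0.6 kcal/mol too small, which counts as a hit.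

Those are heights alone, and they say nothing yet of what the saddle points look like. The charges are IAO charges and the bond orders are of Wiberg's kind, in the IAO basis, at B3LYP-D3(BJ)/def2-SVP. How far have the new bonds come on each path? One saddle point shows lengths of 2.27 Å for C7-C4 and 2.11 Å for O9-C6 at the transition state of the substituted carbon at carbon path, and at the transition state of the substituted carbon at carbon path, C7-C4 and O9-C6 are about equally far along. The other has lengths of 2.11 Å for C7-C6 and 2.34 Å for O9-C4 at the transition state of the substituted carbon at oxygen path, and at the transition state of the substituted carbon at oxygen path, O9-C4 is less advanced than C7-C6. Does either saddle point stand close to its product? The transition state is early in both paths.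

And what of the products themselves? The reaction energy in electronic energy between the separate, relaxed molecules of the two sides at ωB97M-V/def2-TZVP//B3LYP-D3(BJ)/def2-SVP in the gas phase on the substituted carbon at oxygen path, -55.2 kcal/mol, is lower than that on the substituted carbon at carbon path, -53.0 kcal/mol.

A careful reader now wants the verdict on the barriers stated plainly. The substituted carbon at oxygen path is favoured over the substituted carbon at carbon path, of the paths computed. Put as a gap between the two saddle points, the barrier in electronic energy above the separated molecules at ωB97M-V/def2-TZVP//B3LYP-D3(BJ)/def2-SVP in the gas phase of the substituted carbon at carbon path lies 3.1 kcal/mol above that of the substituted carbon at oxygen path. What about the level used for the geometries? The barrier in electronic energy above the separated molecules at B3LYP-D3(BJ)/def2-SVP in the gas phase on the substituted carbon at carbon path, 11.4 kcal/mol, is higher than that on the substituted carbon at oxygen path, 7.0 kcal/mol.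

That leaves the charges at the two saddle points, atom by atom along the dipole. At the carbon end, the charge on C7 at the transition state of the substituted carbon at oxygen path, -0.26 e, and that at the transition state of the substituted carbon at carbon path, -0.27 e, are about the same. At the oxygen end, the charge on O9 at the transition state of the substituted carbon at carbon path, -0.70 e, is more positive than that at the transition state of the substituted carbon at oxygen path, -0.76 e. Does the barrier go along with the charge on O9 at the transition state here?

In this pair the lower barrier in electronic energy above the separated molecules at ωB97M-V/def2-TZVP//B3LYP-D3(BJ)/def2-SVP in the gas phase goes with the more negative charge on O9 at the transition state.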